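A forecaster given this step could see the structures of both molecules, the bonds that change, the level and the medium; it could see no number of the calculation. Partner A is `O=[C:1]=[CH:4]F`, which bears C1 and C4, and partner B is `CC(C)(C)OC[CH:7]=[O:8]`, which bears C7 and O8. Drawn with labels, the step is `O=[C:1]=[CH:4]F.CC(C)(C)OC[CH:7]=[O:8]>>CC(C)(C)OC[C@H:7]1[C@@H:4](F)[C:1](=O)[O:8]1`. In partner A, C1 stands between the oxygen and C4, and C4 carries the fluorine. In partner B, C7 is the aldehyde carbon, doubly bonded to O8, and it bears the tert-butoxymethyl group. Nothing else takes part in the drawn step. The drawn product holds a four-membered ring made of three carbons and one oxygen. Two bonds form, C4-C7 and C1-O8. C4-C1 drops to a single bond, and C7-O8 drops to a single bond.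

The forecaster reasoned that C1 was the electrophilic centre of partner A and O8 the natural nucleophile. The lone pair of O8 should reach toward C1, while C4 and C7 should approach more slowly. The forecaster thought the fluorine on C4 would make partner A a better electrophile at C1. It also thought the fluorine would make C4 a poorer nucleophile for the second bond. The forecaster argued that no catalyst was present to polarize the aldehyde further. The tert-butoxymethyl group on C7 should not strongly lower the barrier. The forecaster concluded that the barrier would be that of an uncatalysed ketene-carbonyl closure in the gas phase, eased by the fluorine. For the saddle point the forecaster expected C1-O8 to be well developed, and it expected C4-C7 to be still long. The forecaster judged that the reorganization needed to reach the ring would still be large at that point, and it concluded that the transition state would be central.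

The optimised saddle point has a single imaginary frequency of 356i cm-1, and along the path the bonds change in one stage. The carbon-carbon contact comes next, with C4-C7 measuring 2.32 Å at the transition state. The forecast of 2.35 Å for C4-C7 was 0.03 Å too long, which counts as a hit. The carbon-oxygen contact in the same structure shows C1-O8 measuring 1.88 Å; the forecast of 1.85 Å for C1-O8 was 0.03 Å too short, which counts as a hit. For comparison, the ring itself has C4-C7 measuring 1.54 Å at the product end of the path and C1-O8 measuring 1.37 Å.

Bond orders give a second measure of the same structure. Charges are IAO charges and bond orders are Wiberg bond orders in the IAO basis, at B3LYP-D3(BJ)/def2-SVP. The two forming bonds carry a bond order of 0.24 for C4-C7 at the transition state and a bond order of 0.35 for C1-O8. The two drawn double bonds of the partners carry a bond order of 1.40 for C4-C1 and a bond order of 1.47 for C7-O8. Set against the whole path, C4-C7 stands at 25% of its change in bond order, and C1-O8 stands at 33% of its change in bond order. The two forming bonds have made 29% of their change in bond order on average. The blind forecast that the transition state would be central does not hold: the transition state is early. The motion across the saddle point divides between the two contacts. Of the stretching of the two forming bonds in the imaginary mode, C4-C7 makes up 26%, and of the stretching of the two forming bonds in the imaginary mode, C1-O8 makes up 74%.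

Charges come next, partner by partner and then atom by atom. The two partners bear a net charge of 0.00 e on partner A at the transition state and a net charge of 0.00 e on partner B at the transition state. The calculation has 0.39 e on C1 at the reactant end of the path and 0.42 e on C1 at the transition state. For the oxygen it has -0.38 e on O8 at the reactant end of the path and -0.41 e on O8 at the transition state. The atoms of the carbon-carbon contact carry -0.05 e on C4 at the reactant end of the path and -0.02 e on C4 at the transition state, and for the aldehyde carbon the pair is 0.27 e on C7 at the reactant end of the path and 0.24 e on C7 at the transition state.

The energies remain. What follows is electronic energy at PBE0-D3(BJ)/def2-SVP on geometries from B3LYP-D3(BJ)/def2-SVP in the gas phase wherever nothing else is named, with each barrier counted from the complex of the two partners. Each partner brings a pair of frontier orbitals to the encounter. Partner A has the HOMO of partner A at -6.6 eV at B3LYP-D3(BJ)/def2-SVP and the LUMO of partner A at -2.3 eV at B3LYP-D3(BJ)/def2-SVP. Partner B has the HOMO of partner B at -7.1 eV at B3LYP-D3(BJ)/def2-SVP and the LUMO of partner B at -0.8 eV at B3LYP-D3(BJ)/def2-SVP. Across the two partners, the gap from the HOMO of partner A to the LUMO of partner B at B3LYP-D3(BJ)/def2-SVP, 5.8 eV, is larger than the gap from the HOMO of partner B to the LUMO of partner A at B3LYP-D3(BJ)/def2-SVP, 4.8 eV. Bending the partners into their saddle-point shapes has a cost, and the electronic distortion energy of partner A at B3LYP-D3(BJ)/def2-SVP in the gas phase, 15.0 kcal/mol, is larger than that of partner B, 5.7 kcal/mol. Set against that cost stands an electronic interaction energy of -14.0 kcal/mol between the two distorted partners at the transition state at B3LYP-D3(BJ)/def2-SVP in the gas phase. Between the two ends, the path has a reaction energy of -48.4 kcal/mol in electronic energy between the minima at the two ends of the path at PBE0-D3(BJ)/def2-SVP//B3LYP-D3(BJ)/def2-SVP in the gas phase. How high is the saddle point itself? Keeping the structures of the saddle point and of the minima on both sides as B3LYP-D3(BJ)/def2-SVP gave them, the barrier in electronic energy above the complex of the two partners in the gas phase is 13.6 kcal/mol at B3LYP-D3(BJ)/def2-SVP, 17.4 kcal/mol at M06-2X/6-311+G(d,p), 15.3 kcal/mol at ωB97M-V/def2-TZVP, 16.6 kcal/mol at ωB97X-D/def2-SVP and 11.4 kcal/mol at PBE0-D3(BJ)/def2-SVP. The blind forecast of 30.0 kcal/mol for the barrier in electronic energy above the complex of the two partners at PBE0-D3(BJ)/def2-SVP//B3LYP-D3(BJ)/def2-SVP in the gas phase was 18.6 kcal/mol too high.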